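On the left of `[CH3:9][OH:6].COc1ccccc1C[CH:7]=[O:2]>>[CH2:9]=[O:6].COc1ccccc1C[CH2:7][OH:2]`, C9 carries the hydroxyl oxygen O6 with its hydrogen H6, and H9 is one of the hydrogens on C9. In the other partner, C7 is an aldehyde carbon, double-bonded to O2. A methylene group joins C7 to a benzene ring, and that ring bears a methoxy group in the ortho position. Two bonds form, H9-C7 and H6-O2, and two break, H9-C9 and O6-H6. C9-O6 rises to a double bond, and C7-O2 drops to a single bond. The step drawn here, read from left to right, is an uncatalysed transfer of two hydrogens from an alcohol to a carbonyl group.

From the structures one would expect H6 to face O2 in the complex of the two partners. The forecaster reasoned that H6-O2 should therefore change before O6-H6. The path should then run in two stages, with a first segment of oxygen-to-oxygen proton motion and a second in which H9 completes its move from C9 to C7. The forecaster judged that the step would be close to thermoneutral, so the transition state should sit near the middle of the path. The forecaster reasoned that the barrier would be governed by H9 leaving a carbon mistakenly taken to be unactivated (its C-H bonds are α to oxygen), with no metal or acid to polarise the carbonyl.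

Unless something else is named, an energy here is an electronic energy at B3LYP-D3(BJ)/def2-SVP in the gas phase, and a barrier is counted from the complex of the two partners. Throughout, by bond order is meant the Wiberg bond order in the IAO basis, by charge the IAO charge. On the climb, the atoms to follow are H9 and H6. 23% into the stretch of the path in which the bonds change, the electronic energy at B3LYP-D3(BJ)/def2-SVP in the gas phase stands at 20.1 kcal/mol above the complex of the two partners; H9-C7 is 1.70 Å long (bond order 0.11), H6-O2 is 1.49 Å long (0.16), H9-C9 is 1.12 Å long (0.84), O6-H6 is 0.98 Å long (0.72).

Where does the transition state lie? The transition state lies at 49% of the stretch of the path in which the bonds change. On the position of the saddle point: the blind forecast that the transition state would be central holds: the four forming and breaking bonds have made 51% of their change in bond order at the transition state, on average: by that measure (under 40% early, over 60% late) it is central; where it lies on the way, in per cent of the stretch, is another measure.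

Do the four bonds change together or one after the other? At the transition state, H9-C7, H6-O2, H9-C9 and O6-H6 are about equally far along. For the two bonds at H6, H6-O2 reaches half of its change at 48% of the stretch of the path in which the bonds change, and O6-H6 reaches half of its change at 48% of that stretch. The blind forecast that H6-O2 would change before O6-H6 along the path stays open: the calculation does not settle it. The forecast that the path would run in two stages does not hold: the path runs in one stage.

How high is the saddle point? The climb comes out as a barrier in electronic energy above the complex of the two partners at ωB97M-V/def2-TZVP//B3LYP-D3(BJ)/def2-SVP in the gas phase that comes to 37.9 kcal/mol. Beside it stands a barrier in electronic energy above the complex of the two partners at B3LYP-D3(BJ)/def2-SVP in the gas phase that comes to 33.6 kcal/mol. The blind forecast of 34.0 kcal/mol for the barrier in electronic energy above the complex of the two partners at B3LYP-D3(BJ)/def2-SVP in the gas phase was 0.4 kcal/mol too high, which counts as a hit.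

Past the saddle point, the atoms to follow are again H9 and H6. 74% into the stretch of the path in which the bonds change, the electronic energy at B3LYP-D3(BJ)/def2-SVP in the gas phase stands at 22.5 kcal/mol above the complex of the two partners; H9-C7 is 1.12 Å long (bond order 0.81), H6-O2 is 0.99 Å long (0.72), H9-C9 is 1.68 Å long (0.12), O6-H6 is 1.51 Å long (0.15). At 74% of that stretch the path is not yet at its end: the energy there lies 14.1 kcal/mol above the minimum at the product end of the path. The calculation gives a reaction energy in electronic energy between the minima at the two ends of the path at B3LYP-D3(BJ)/def2-SVP in the gas phase that comes to 8.4 kcal/mol. At this level, and between these minima, the step is more uphill than the forecaster's guess of close to thermoneutral.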